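Notes on this step. All the forecaster could see were the structures, the bonds that change, the level and the medium; it saw no number of the calculation. The step as drawn: `CC(=O)N(C)[C:5]1=[CH:6][C@@H:7](C)[N:9]=[N:2][CH2:3]1>>CC(=O)N(C)[C:5](/[CH:6]=[CH:7]/C)=[CH2:3].[N:9]#[N:2]`

As drawn, from left to right, this step is a retro-Diels-Alder loss of dinitrogen from a 3,6-dihydropyridazine to a diene.

The reactant is a six-membered ring with two adjacent nitrogen atoms. Reading round it: C5 carries the amide nitrogen with its acetyl and methyl groups, C5 is double-bonded to C6, C6 is bonded to C7, and C7 carries a methyl group. C7 is bonded to N9, N9 is double-bonded to N2, N2 is bonded to the methylene carbon C3, and C3 is bonded back to C5. C7-N9 and C3-N2 break. C7-C6 rises to a double bond, C5-C3 rises to a double bond, C6-C5 drops to a single bond, and N2-N9 ends up as the triple bond of dinitrogen.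

The forecaster reasoned that the new triple bond and the conjugated diene would supply a very large driving force. It concluded that the transition state should lie early, with both breaking bonds stretched only moderately. The forecaster judged that the two bonds should differ. It reasoned that C7 with its methyl group would support developing positive charge or radical character better than the unsubstituted C3. It also argued that the push from the amide nitrogen on C5 would pass through C6 toward C7. The forecaster concluded that C7-N9 should break ahead of C3-N2 and should be noticeably the longer of the two at the saddle point. The forecaster thought that a ring of this kind should fragment easily, and it argued that the amide donor should lower the barrier somewhat.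

Now the calculation. Unless something else is named, an energy here is an electronic energy with zero-point energy at ωB97M-V/def2-TZVP on geometries from B3LYP-D3(BJ)/def2-SVP in the gas phase, and a barrier is counted from the minimum at the reactant end of the path. The step comes out with a -40.0 kcal/mol reaction energy in electronic energy with zero-point energy between the minima at the two ends of the path at ωB97M-V/def2-TZVP//B3LYP-D3(BJ)/def2-SVP in the gas phase. For the climb, the calculation has a barrier in electronic energy with zero-point energy above the minimum at the reactant end of the path at ωB97M-V/def2-TZVP//B3LYP-D3(BJ)/def2-SVP in the gas phase that comes to 9.9 kcal/mol. The blind forecast of 22.0 kcal/mol for the barrier in electronic energy with zero-point energy above the minimum at the reactant end of the path at ωB97M-V/def2-TZVP//B3LYP-D3(BJ)/def2-SVP in the gas phase was 12.1 kcal/mol too high.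

Turning to the geometry, the optimised structures have C7-N9 at 1.52 Å at the reactant end of the path and C7-N9 at 1.85 Å at the transition state. The forecast of 2.15 Å for C7-N9 was 0.30 Å too long. The other breaking bond comes out with C3-N2 at 1.51 Å at the reactant end of the path and C3-N2 at 1.81 Å at the transition state. The forecast of 1.95 Å for C3-N2 was 0.14 Å too long, which counts as a hit. C3-N2 at the transition state, 1.81 Å, is shorter than C7-N9, 1.85 Å.

The frequency analysis finds a single imaginary frequency of 516i cm-1. C7-N9 makes up 48% of the stretching of the two breaking bonds in the imaginary mode, while C3-N2 makes up 52% of the stretching of the two breaking bonds in the imaginary mode.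

How far has the bonding changed? Charges are IAO charges and bond orders are Wiberg bond orders in the IAO basis, at B3LYP-D3(BJ)/def2-SVP. Among the carbon atoms of the chain, the computed values are a C7-C6 bond order of 1.27 at the transition state, a C5-C3 bond order of 1.24 and a C6-C5 bond order of 1.53. The two nitrogen atoms share an N2-N9 bond order of 2.34. The bond order of C7-N9 at the transition state, 0.57, and that of C3-N2, 0.61, are about the same. C7-N9 and C3-N2 are about equally far along at the transition state, with a synchronicity of 0.96 at the transition state. Along the path C7-N9 and C3-N2 change together, and the path has a single stage. C7-N9 has made 39% of its change in bond order at the transition state, and C3-N2 has made 36% of its change in bond order. On average the two breaking bonds stand at 38% of their change in bond order. The blind forecast that the transition state would be early holds: the saddle point is early.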